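The reactant `[CH3:1][NH:6][C:4](C)([CH3:2])O` has one carbon at its centre, C4, which bears four neighbours: a hydroxyl group, the amine nitrogen N6 and two methyl groups, one of which is C2. N6 carries one hydrogen and a methyl group of its own, C1, and H1 is one of the hydrogens on C1. With labels the step is written `C[C:4](O)([NH:6][CH3:1])[CH3:2]>>C[C-:4](O)[NH+:6]=[CH2:1].[CH4:2]`. Read off the drawing, C4-C2 breaks, C1-H1 breaks and C2-H1 forms. The methyl carbon C2 therefore departs with the former H1 as methane, `C`. The fragment that remains, `[CH2:1]=[NH+:6][C-:4](C)O`, is drawn with a formal negative charge on C4, a formal positive charge on N6 and a double bond from N6 to C1; the hydroxyl group and the other methyl group stay on C4.

What would one expect from these structures alone? The forecaster reasoned that two strong bonds have to be given up with only weak compensation. It reasoned that the charge-separated fragment should lie high above the reactant, so the barrier was expected to be very high. From the same energy argument the forecaster inferred that the transition state would look like the products. On the sequence, the forecaster judged the carbon-carbon bond to be the weaker of the two breaking bonds. It reasoned that this bond should stretch before C2 could reach H1, and that the hydrogen transfer would come only afterwards. The forecaster pictured one transition state, and it expected two discernible stages on the way through it: cleavage, then the hydrogen shift.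

Two conventions are needed for what comes next. Throughout, energies are given in electronic energy at B3LYP-D3(BJ)/def2-SVP in the gas phase, unless something else is named, and a barrier is counted from the minimum at the reactant end of the path. In addition, by bond order is meant the Wiberg bond order in the IAO basis, by charge the IAO charge.

The path is now followed from the reactant end. The thing to look at in the opening part of the stretch is the distance between C4 and its departing methyl carbon, set beside the position of H1 between its two carbons. 25% into the stretch of the path in which the bonds change, the electronic energy at B3LYP-D3(BJ)/def2-SVP in the gas phase stands at 46.4 kcal/mol above the minimum at the reactant end of the path; C2-H1 is 2.13 Å long (bond order 0.03), C4-C2 is 2.22 Å long (0.70), C1-H1 is 1.10 Å long (0.92).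

The next question is where the top of the path lies. In the calculation, the transition state lies at 65% of the stretch of the path in which the bonds change. The height of that point is a barrier in electronic energy above the minimum at the reactant end of the path at B3LYP-D3(BJ)/def2-SVP in the gas phase that comes to 72.3 kcal/mol. On the same geometries, a second functional yields a barrier in electronic energy above the minimum at the reactant end of the path at ωB97M-V/def2-TZVP//B3LYP-D3(BJ)/def2-SVP in the gas phase that comes to 81.0 kcal/mol. Against the first of these values, the blind forecast of 80.0 kcal/mol for the barrier in electronic energy above the minimum at the reactant end of the path at B3LYP-D3(BJ)/def2-SVP in the gas phase came out 7.7 kcal/mol too high. As to the character of the saddle point, the blind forecast that the transition state would be late does not hold: judged by how far the bond changes have come, the transition state is central.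

How do the two bonds to H1 behave relative to one another? The computed bond orders show that along the path C2-H1 and C1-H1 change together. Now the carbon-carbon cleavage and the new bond to hydrogen. The blind forecast that C4-C2 would change before C2-H1 along the path has the numbers leaning in its favour: they put C4-C2 ahead early in the stretch, though not by enough on every measure for a firm call. Concerning the overall form of the profile, the forecast that the path would run in two stages does not hold: the path has a single stage.

What remains is the product end of the stretch, where methane has its four hydrogens and the interest lies in how distant C2 and H1 are from the atoms they have left. 100% into the stretch of the path in which the bonds change, the electronic energy at B3LYP-D3(BJ)/def2-SVP in the gas phase stands at 51.4 kcal/mol above the minimum at the reactant end of the path; C2-H1 is 1.10 Å long (bond order 0.91), C4-C2 is 2.85 Å long (0.02), C1-H1 is 2.01 Å long (0.07).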